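Read the drawn structures. Partner A is `[CH2:3]=[N+:9]([O-:2])CC`, which bears O2, C3 and N9, and partner B is `[CH2:4]=[CH:5]CC#N`, which bears C4 and C5. In `CC[N+:9](=[CH2:3])[O-:2]` the nitrogen N9 carries an ethyl group, a formal positive charge and a double bond to the unsubstituted methylene carbon C3, while O2 bears the formal negative charge. In `N#CC[CH:5]=[CH2:4]` the terminal methylene carbon C4 is doubly bonded to C5, and C5 carries a cyanomethyl group, so a saturated carbon stands between the cyano group and the double bond.

Which bonds have to change to reach `CC[N:9]1[CH2:3][C@@H:5](CC#N)[CH2:4][O:2]1`? C3-C5 forms and O2-C4 forms. The product ring as drawn has five members. C3-N9 drops to a single bond. C5-C4 drops to a single bond as well.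

What would one expect from the structures alone? The forecaster reasoned that the cyanomethyl group would polarise the alkene only weakly. It reasoned that the addition would therefore run through a fairly synchronous passage. The forecaster thought that carbon-carbon bonding should develop sooner than carbon-oxygen bonding, so that the oxygen end would trail slightly. The carbon-oxygen distance was accordingly expected to be the longer of the two. For the barrier, the forecaster assumed the usual range for a small dipole adding to an almost plain terminal alkene.

How does the saddle point look? The reacting atoms form a ring of five atoms, in the exo arrangement, and the optimised structure has lengths of 2.18 Å for C3-C5 and 2.09 Å for O2-C4 at the transition state. The forecast of 2.20 Å for C3-C5 came out 0.02 Å too long, which counts as a hit. For the oxygen end, the forecast of 2.30 Å for O2-C4 came out 0.21 Å too long.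

How far has each new bond come? A word on definitions: bond orders are Wiberg bond orders in the IAO basis and charges are IAO charges, at B3LYP-D3(BJ)/def2-SVP. In the calculation C3-C5 stands at 41% of its change in bond order at the transition state, and O2-C4 stands at 38% of its change in bond order. On the question of which bond is further along: the blind forecast that C3-C5 would be further along than O2-C4 at the transition state does not hold: C3-C5 and O2-C4 are about equally far along at the transition state. The same structure shows a synchronicity of 0.97 at the transition state, and the saddle point is early.

What does it cost to bring the partners into this shape? For all that comes now, energies are given in electronic energy at ωB97M-V/def2-TZVP//B3LYP-D3(BJ)/def2-SVP in the gas phase, unless something else is named, and a barrier is counted from the separated molecules. Computed for the two fragments, the 16.2 kcal/mol of electronic energy to distort partner A, the 10.3 kcal/mol of electronic energy to distort partner B and the electronic interaction energy of -18.2 kcal/mol between them add up to the barrier of 8.3 kcal/mol in electronic energy above the separated molecules at B3LYP-D3(BJ)/def2-SVP in the gas phase.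

How high is the barrier at the reference level? The climb comes out as a barrier in electronic energy above the separated molecules at ωB97M-V/def2-TZVP//B3LYP-D3(BJ)/def2-SVP in the gas phase that comes to 13.1 kcal/mol. The blind forecast of 14.0 kcal/mol for the barrier in electronic energy above the separated molecules at ωB97M-V/def2-TZVP//B3LYP-D3(BJ)/def2-SVP in the gas phase came out 0.9 kcal/mol too high, which counts as a hit.

Where does the step end? The ring closure finishes with a reaction energy in electronic energy between the separate, relaxed molecules of the two sides at ωB97M-V/def2-TZVP//B3LYP-D3(BJ)/def2-SVP in the gas phase that comes to -33.7 kcal/mol.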